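Which bonds have to be made and broken in `CS(=O)(=O)[N:7]=[N+:4]=[N-:8].Brc1ccc(C[C:3]#[CH:9])cc1>>CS(=O)(=O)[n:7]1[n:4][n:8][c:3](Cc2ccc(Br)cc2)[cH:9]1`, what stands at the reacting atoms, and what does the calculation give for the barrier of this step?

As drawn, from left to right, this step is a 1,3-dipolar cycloaddition of an azide to an alkyne.

N7-C9 and N8-C3 are the two bonds that have to be made. The drawing shows no bond that breaks outright: every atom of both reactants is still there in the product.

One reactant is methanesulfonyl azide, `CS(=O)(=O)[N:7]=[N+:4]=[N-:8]`. Its azide chain runs N7, N4, N8, with a double bond drawn between each pair of neighbours. N7 is joined through sulfur to the methanesulfonyl group. N4, in the middle of the chain, has the formal positive charge and takes no new partner. N8, at the open end, has the formal negative charge and bears no substituent.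

The other reactant, `[CH:9]#[C:3]Cc1ccc(Br)cc1`, is an alkyne with the triple bond C9-C3. C9 is the end carbon of the alkyne and carries one hydrogen. C3 is the inner alkyne carbon and carries a methylene group, which links it to a benzene ring with a bromine atom para to that methylene. The bromine and the benzene ring stand apart from the reacting atoms.

The product, `CS(=O)(=O)[n:7]1[cH:9][c:3](Cc2ccc(Br)cc2)[n:8][n:4]1`, contains a new five-membered triazole ring made up of N7, N4, N8, C3 and C9. In that ring, N7 bears the methanesulfonyl group and is bonded to C9, which bears the hydrogen, while N8 is bonded to C3, which bears the bromobenzyl group.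

Geometries from B3LYP-D3(BJ)/def2-SVP; on them electronic energies in the gas phase, barriers from the separated molecules.

The barrier of this step: 22.4 kcal/mol at B3LYP/def2-SVP; 14.4 kcal/mol at B3LYP-D3(BJ)/def2-SVP; the move, -8.0 kcal/mol.

Its class, 131 steps computed alike, has a median of -6.6 kcal/mol for that change, with eight of ten from -8.0 kcal/mol to -5.2 kcal/mol: this step lies at the lower edge of that span.

In eight of ten or more of these steps the class's median, added to the barrier at B3LYP/def2-SVP, gave the barrier at B3LYP-D3(BJ)/def2-SVP to within 1.4 kcal/mol: on a next step of the class computed alike allow for that much.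

For this step too the sum came within the allowance: 15.8 kcal/mol, 1.4 kcal/mol from its barrier at B3LYP-D3(BJ)/def2-SVP; with nothing added the two barriers lie 8.0 kcal/mol apart; this step is itself among the 131 steps counted.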